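`[H]/[N:6]=[C:8](\C)N[CH:5]([NH2:2])[CH3:4]`

What happens to the atoms in this step, and how high is its barrier?

The bonds change in a ring of six reacting atoms at the saddle point: C4, C8, N6, H2, N2 and C5. The step as drawn is `[H]/[N:6]=[C:8](\C)N[CH:5]([NH2:2])[CH3:4]>>[H]/[N:2]=[CH:5]/N[C:8](C)([NH2:6])[CH3:4]`. A carbon-carbon bond forms, a hydrogen-nitrogen bond forms, a carbon-carbon bond breaks, a hydrogen-nitrogen bond breaks, a carbon-nitrogen single bond becomes a double bond and a carbon-nitrogen double bond becomes a single bond: this step and the other members of its class, steps that start from one molecule, taken from two public data sets and computed anew, share this pattern of bonds. In the steps of one class the same bonds change and the same ones share an atom; the members have at most 10 non-hydrogen atoms.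

Start with the reactant, `[H]/[N:6]=[C:8](\C)N[CH:5]([CH3:4])[NH2:2]`. It is an open chain in which an unlabelled nitrogen, bearing one hydrogen, joins C8 to C5. C8 bears a methyl group and a double bond to N6, and N6 carries one hydrogen. C5 bears one hydrogen, the methyl carbon C4 and the amino nitrogen N2, and H2 is one of the two hydrogens on N2.

Now the changes, all in the same step. C5-C4 breaks and C4-C8 forms. N2-H2 breaks and N6-H2 forms. C5-N2 rises to a double bond, and C8-N6 drops to a single bond.

What is new in the product, `[H]/[N:2]=[CH:5]/N[C:8](C)([CH3:4])[NH2:6]`, stands at both ends of the chain: C8 now bears two methyl groups, one of them C4, and an amino group made of N6 and the former H2, while C5 bears one hydrogen and a double bond to N2, which has one hydrogen left.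

One level throughout, B3LYP-D3(BJ)/def2-SVP, gas phase, geometries and harmonic frequencies included; in this class one molecule passes through the saddle point; each barrier is taken from the minimum at the reactant end of the path. To the electronic barrier is added the change in zero-point energy, the energy that a molecule's vibrations keep even at absolute zero. This step's barrier is 81.5 kcal/mol in electronic energy and 77.5 kcal/mol with zero-point energy: a correction of -4.0 kcal/mol. Counted over 39 of the class's steps, the correction has a median of -3.5 kcal/mol; the middle four fifths reach from -4.8 kcal/mol to -2.6 kcal/mol; the step told here lies inside that range. With only the electronic barrier of a further step in hand: take off 3.5 kcal/mol, keep 1.3 kcal/mol as margin; at least four of five counted steps lay inside. For this step the median correction gives 78.0 kcal/mol, the computed barrier 77.5 kcal/mol: a gap of 0.5 kcal/mol, inside the margin.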